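`CC(C)(C)[C@@H:6]1[C:1](C)=[CH:7][O:9]1`

O9-C6 breaks in `CC(C)(C)[C@@H:6]1[C:1](C)=[CH:7][O:9]1>>CC(C)(C)/[CH:6]=[C:1](\C)[CH:7]=[O:9]`, O9-C7 rises to a double bond, C1-C6 rises to a double bond and C7-C1 drops to a single bond. The step drawn here, read from left to right, is a four-electron ring opening of a 2H-oxete.

What does the reactant hold? It has one four-membered ring, made up of C6, C1, C7 and O9, with O9 joined to both C6 and C7. C1 and C7 share the double bond of the ring, and O9 is its one heteroatom.

What sits on each ring atom? C6 is the saturated carbon of the ring; it carries a tert-butyl group and one hydrogen, and as drawn it is a stereocentre. C1 carries a methyl group. C7 carries one hydrogen. O9 carries nothing beyond its two ring bonds.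

Which bond is lost outright? O9-C6 breaks, and it is the one bond of the four that does. Every other change lies between atoms that are bonded in the reactant already.

What is new in the product? The ring has opened to a chain, an unsaturated aldehyde. C7 and O9 now form its formyl group, which stands on C1. Across the new C1-C6 double bond, as drawn, the tert-butyl group lies on the same side as the methyl group and opposite the formyl group.

Both barriers are electronic energies in the gas phase, counted from the reactant at its lowest located minimum, on geometries from B3LYP-D3(BJ)/def2-SVP. -2.4 kcal/mol: by so much this step's barrier moves from B3LYP-D3(BJ)/def2-SVP, 25.6 kcal/mol, to B3LYP-D3(BJ)/def2-TZVP, 23.2 kcal/mol. The 206 steps of its class computed alike show -1.8 kcal/mol in the median for that change, eight of ten between -2.4 kcal/mol and -1.3 kcal/mol: this step lies at the lower edge of that span. For a next step of this class computed alike: add the class's median to the barrier at B3LYP-D3(BJ)/def2-SVP and allow for 0.6 kcal/mol: so near the sum came to the barrier at B3LYP-D3(BJ)/def2-TZVP in eight of ten or more of these steps. Tried on this step: 23.8 kcal/mol expected, 23.2 kcal/mol found at B3LYP-D3(BJ)/def2-TZVP: off by 0.6 kcal/mol, inside the allowance.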